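A: The first thought starts from the drawing alone: `C[Se@:7](=[O:2])[CH2:5]/[CH:9]=[CH:1]/c1ccc(C(F)(F)F)cc1>>C[Se:7][O:2][C@H:1](c1ccc(C(F)(F)F)cc1)[CH:9]=[CH2:5]`. The forecaster pictured one closed loop of moving electrons with no intermediate on the way.

B: What can be read off the structures themselves?

A: O2 sits on Se7, Se7 on C5, C5 on C9 and C9 on C1, a chain of five atoms. Se7 also bears a methyl group, and C1 bears an aryl ring with a trifluoromethyl group on it. As drawn, C1-O2 forms and C5-Se7 breaks. C9-C5 rises to a double bond, while C1-C9 drops to a single bond, and Se7-O2 drops to a single bond as well.

B: As drawn, from left to right, this step is a [2,3]-sigmatropic rearrangement of an allylic sulfoxide or selenoxide (the Mislow-Evans type). What did the forecaster make of the height of the climb?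

A: The forecaster reasoned that a long, weak selenium-carbon bond would give way with ease. It argued that the strongly polarized oxygen on selenium would be a good nucleophilic end of the loop. The forecaster assumed that the benzylic C1 would take on some positive character with help from the aryl ring. The trifluoromethyl group should disfavor that slightly, and the forecaster judged the penalty to be small. The forecaster guessed a figure for the barrier from these points.

B: And the shape of the saddle point?

A: The forecaster reasoned that the step would be downhill, and it concluded that the transition state should look like the reactant. It expected an early saddle point, with C1-O2 only partly formed and C5-Se7 only moderately stretched. The forecaster inferred a distance for each of these two bonds.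

B: Then to the calculation. Where does the carbon-oxygen bond stand at the saddle point?

A: The optimised structure has C1-O2 at 2.11 Å at the transition state, and the path ends with C1-O2 at 1.43 Å at the product end of the path. The blind forecast of 2.10 Å for C1-O2 at the transition state came out 0.01 Å too short, which counts as a hit.

B: Now the bond to selenium, on the other side of the loop.

A: The path opens with C5-Se7 at 2.05 Å at the reactant end of the path, and the saddle point shows C5-Se7 at 2.61 Å at the transition state. On this distance, the forecast of 2.40 Å for C5-Se7 came out 0.21 Å too short.

B: Distances are one measure. What do bond orders and charges add?

A: The bond orders are of Wiberg's kind, in the IAO basis and the charges are IAO charges, at B3LYP-D3(BJ)/def2-SVP. On selenium the calculation finds 1.08 e on Se7 at the reactant end of the path, and then 0.72 e on Se7 at the transition state. The methylene end of the chain carries -0.39 e on C5 at the reactant end of the path, and then -0.28 e on C5 at the transition state.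

B: And the bonds of the loop?

A: The saddle point holds a bond order of 0.33 for C1-O2 and a bond order of 0.34 for C5-Se7. Beside them stand a bond order of 1.51 for C9-C5, a bond order of 1.40 for C1-C9 and a bond order of 1.16 for Se7-O2.

B: How far has each of the two drawn bond changes come?

A: C1-O2 stands at 32% of its change in bond order, and C5-Se7 stands at 56% of its change in bond order. On average the two forming and breaking bonds stand at 44% of their change in bond order. At the transition state, C1-O2 is less advanced than C5-Se7, with a synchronicity of 0.72 at the transition state. For the position on the path, the blind forecast that the transition state would be early does not hold: the saddle point is central. Along the path the bonds change in one stage.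

B: That leaves the energy. How does the step end, and how high is the climb?

A: Energies are given in electronic energy at ωB97M-V/def2-TZVP//B3LYP-D3(BJ)/def2-SVP in the gas phase and a barrier is counted from the reactant at its lowest located minimum, unless something else is named. The step comes with a reaction energy of -12.6 kcal/mol between the reactant and the product, each at its lowest located minimum, in electronic energy at ωB97M-V/def2-TZVP//B3LYP-D3(BJ)/def2-SVP in the gas phase. On the geometries optimised at B3LYP-D3(BJ)/def2-SVP, the saddle point's and those of the minima on both sides, the barrier in electronic energy above the reactant at its lowest located minimum in the gas phase comes to 8.3 kcal/mol at B3LYP-D3(BJ)/def2-SVP, 8.5 kcal/mol at B3LYP-D3(BJ)/6-31G(d), 16.6 kcal/mol at M06-2X/def2-TZVP, 15.0 kcal/mol at ωB97X-D/def2-SVP and 16.3 kcal/mol at ωB97M-V/def2-TZVP. The blind forecast of 14.0 kcal/mol for the barrier in electronic energy above the reactant at its lowest located minimum at ωB97M-V/def2-TZVP//B3LYP-D3(BJ)/def2-SVP in the gas phase came out 2.3 kcal/mol too low.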